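Two new bonds have to be made in `CC(=O)[CH:8]=[N+:3]=[N-:5].CS(=O)(=O)/[N:1]=[CH:2]/C>>CC(=O)[C@@H:8]1[N:3]=[N:5][N:1](S(C)(=O)=O)[C@@H:2]1C`: C8-C2 and N5-N1. In the drawing, C8 of the diazo compound pairs with C2 of the imine, and N5 at the far end of the diazo chain pairs with N1. No bond is marked as broken outright, yet C8-N3 drops to a single bond and C2-N1 drops to a single bond. N3 stays between C8 and N5, so C8, N3, N5, N1 and C2 end up in a five-membered ring. The acetyl group stays on C8, the methyl group stays on C2, and the methanesulfonyl group stays on N1.

As drawn, from left to right, this step is a 1,3-dipolar cycloaddition of a diazo compound to an imine.

At the saddle point the reacting atoms already form a ring of five atoms, and the acetyl carbonyl is s-cis.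

Anyone planning this step wants one number for the barrier, but that raises some questions. How high is the climb? Where does the count begin? How much does the figure depend on the method used for the energy?

What follows is electronic energy at ωB97M-V/def2-TZVP on geometries from B3LYP-D3(BJ)/def2-SVP in the gas phase wherever nothing else is named, with each barrier counted from the separated molecules. On that footing, the step has a 14.1 kcal/mol barrier in electronic energy above the separated molecules at ωB97M-V/def2-TZVP//B3LYP-D3(BJ)/def2-SVP in the gas phase.

The two partners can also sit together as a complex at the reactant end of the path, and that gives the count a second starting point. From there, the same saddle point stands at a 24.2 kcal/mol barrier in electronic energy above the complex of the two partners at ωB97M-V/def2-TZVP//B3LYP-D3(BJ)/def2-SVP in the gas phase.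

How far apart do the two starting points lie? Counted from the complex of the two partners the barrier in electronic energy at B3LYP-D3(BJ)/def2-SVP in the gas phase is 15.4 kcal/mol higher than counted from the separated molecules. Keep basis-set superposition in mind: with a double-zeta basis, partners that sit close use each other's basis functions, so the complex and the saddle point both come out a few kcal/mol too low relative to the separated molecules.

Now for the method. The atoms stay exactly where they were, and only the recipe for the energy changes. Keeping the structures of the saddle point and of the minima on both sides as B3LYP-D3(BJ)/def2-SVP gave them, the barrier in electronic energy above the separated molecules in the gas phase is 11.4 kcal/mol at B3LYP-D3(BJ)/def2-SVP, 21.2 kcal/mol at B3LYP/6-31G(d), 11.3 kcal/mol at M06-2X/6-31G(d), 14.5 kcal/mol at ωB97X-D/6-311+G(d,p) and 14.1 kcal/mol at ωB97M-V/def2-TZVP.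

Each of these can also be read as a shift from the method that supplied the structures. For the first comparison, in electronic energy in the gas phase, the change from B3LYP-D3(BJ)/def2-SVP to B3LYP/6-31G(d)//B3LYP-D3(BJ)/def2-SVP raises the barrier, counted from the separated molecules, by 9.8 kcal/mol. For the second, in electronic energy in the gas phase, the change from B3LYP-D3(BJ)/def2-SVP to M06-2X/6-31G(d)//B3LYP-D3(BJ)/def2-SVP moves the barrier, counted from the separated molecules, by 0.1 kcal/mol, which counts as about the same. For the third, in electronic energy in the gas phase, the change from B3LYP-D3(BJ)/def2-SVP to ωB97X-D/6-311+G(d,p)//B3LYP-D3(BJ)/def2-SVP raises the barrier, counted from the separated molecules, by 3.1 kcal/mol.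

Where does the step lead once the ring has closed?

The step ends with a reaction energy of -1.7 kcal/mol in electronic energy between the minima at the two ends of the path at ωB97M-V/def2-TZVP//B3LYP-D3(BJ)/def2-SVP in the gas phase.

It also carries a reaction energy of 5.4 kcal/mol in electronic energy between the minima at the two ends of the path at B3LYP-D3(BJ)/def2-SVP in the gas phase.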